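The question is which bonds change in `C/[N:2]=[CH:7]\C.N/[CH:8]=[CH:4]/O>>C[N:2]1[CH:7](C)[CH:4](O)[CH:8]1N` and how large the correction to the barrier of this step is. The imine `C/[N:2]=[CH:7]\C` carries a methyl group on N2 and a methyl group and a hydrogen on C7, and the two methyl groups stand cis across the double bond. The alkene `N/[CH:8]=[CH:4]/O` carries an amino group and a hydrogen on C8 and a hydroxyl group and a hydrogen on C4, and these two groups stand trans across the double bond. The bonds that change in this step: a carbon-carbon bond forms, a carbon-nitrogen bond forms, a carbon-carbon double bond becomes a single bond and a carbon-nitrogen double bond becomes a single bond; the members of its class, steps that start from two molecules, drawn from a public data set and recomputed here, share this pattern. In the steps of one class the same bonds change and the same ones share an atom; the members have at most 10 non-hydrogen atoms. The reacting atoms are N2 and C7 of the imine and C4 and C8 of the alkene. C7-C4 forms between the carbon bearing the methyl group and the carbon bearing the hydroxyl group. N2-C8 forms between the nitrogen and the carbon bearing the amino group. C7-N2 drops to a single bond, and C4-C8 drops to a single bond. N2, C7, C4 and C8 form a ring of four atoms at the saddle point. New in the product `C[CH:7]1[CH:4](O)[CH:8](N)[N:2]1C` is an azetidine ring, in which N2 bears the methyl group, C7 a methyl group, C4 the hydroxyl group and C8 the amino group, each of the three carbons with one hydrogen. In this class two molecules meet at the saddle point; its barriers here are measured from the separated molecules, at B3LYP-D3(BJ)/def2-SVP, on that level's own geometries and harmonic frequencies, each gas ideal at 1 atm, 298.15 K. To the electronic barrier are added the changes in zero-point energy and thermal enthalpy and the entropy term, which is minus the temperature times the change in entropy. +13.7 kcal/mol: that is the correction of this step, whose barrier is 48.7 kcal/mol in electronic energy and 62.4 kcal/mol in free energy. Two molecules become one unit at the saddle point, so free motion turns into vibration: the entropy term alone comes to +14.1 kcal/mol. Counted over 82 of the class's steps, the correction has a median of +13.4 kcal/mol; the middle four fifths reach from +12.1 kcal/mol to +14.4 kcal/mol; the step told here lies inside that range. To estimate a further step of this class, add 13.4 kcal/mol to its electronic barrier and expect to be within 1.3 kcal/mol, as for at least four in five counted steps. Checked on this step itself: 62.1 kcal/mol from the rule, 62.4 kcal/mol from the calculation, a distance of 0.3 kcal/mol, inside the margin.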